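Which bonds have to be made and broken, atom by atom, in `FC(F)(F)[C:3]#[N+:8][S-:6].COc1ccc(S(=O)(=O)[C:4]#[N:2])cc1>>COc1ccc(S(=O)(=O)[c:4]2[s:6][n:8][c:3](C(F)(F)F)[n:2]2)cc1`?

As drawn, from left to right, this step is a 1,3-dipolar cycloaddition of a nitrile sulfide to a cyano group.

Two bonds are new on the product side: C3-N2 and S6-C4. No bond is gone as drawn. C3-N8 and N2-C4 are triple bonds on the left, and on the right each is a ring bond between the same two atoms.

What are the two molecules on the left? The first is `FC(F)(F)[C:3]#[N+:8][S-:6]`. Its C3 is triple-bonded to N8, N8 carries a formal positive charge and is bonded to S6, and S6 carries a formal negative charge and is a terminal atom. The second is `COc1ccc(S(=O)(=O)[C:4]#[N:2])cc1`, in which C4 and N2 make up the cyano group, with N2 as its terminal atom.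

What is the molecule on the right? The product `COc1ccc(S(=O)(=O)c2nc(C(F)(F)F)ns2)cc1` has a five-membered ring of one sulfur, two nitrogen and two carbon atoms. In the labelled form `COc1ccc(S(=O)(=O)[c:4]2[s:6][n:8][c:3](C(F)(F)F)[n:2]2)cc1`, S6 is bonded to N8, N8 to C3, C3 to N2, N2 to C4, and C4 back to S6. The formal charges of N8 and S6 have no counterpart in this structure.

What sits at the reacting atoms? C3 bears the trifluoromethyl group on both sides. C4 bears the sulfonyl group, whose sulfur also carries a benzene ring with a methoxy group para to it. N2, N8 and S6 are bare ring atoms in the product, each with two ring neighbours.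

By reaction energy is meant the difference between the separate, relaxed molecules of the two sides; electronic energies in the gas phase are used throughout; both levels are run on one set of geometries, from B3LYP-D3(BJ)/def2-SVP.

At B3LYP/def2-SVP this step's reaction energy is -59.7 kcal/mol; at B3LYP-D3(BJ)/def2-SVP it is -67.3 kcal/mol; that is a shift of -7.6 kcal/mol.

Over 68 counted steps of this class, the median shift is -7.0 kcal/mol and eight of ten fall between -7.9 kcal/mol and -5.9 kcal/mol; among those counted, this step lies inside that span.

As to a further step of the class, the class's rule gives that step's reaction energy at B3LYP-D3(BJ)/def2-SVP as the one at B3LYP/def2-SVP less 7.0 kcal/mol, give or take 1.1 kcal/mol (how far that span reaches from its median); the margin tells how well the one level can stand in for the other in this class, not how accurate either is.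

For this step the rule yields -59.7 kcal/mol less 7.0 kcal/mol, that is -66.7 kcal/mol; at B3LYP-D3(BJ)/def2-SVP the calculation gives -67.3 kcal/mol; the difference, 0.6 kcal/mol, is inside the margin; if the 7.0 kcal/mol is left out, the gap comes to 7.6 kcal/mol.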